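I start from the drawings. The first molecule is `CO[c:9]1[cH:6][cH:4]o[cH:2]1`, a five-membered ring with one oxygen in it. C2 and C4 are the two ring carbons next to that oxygen. C9 carries a methoxy group and is bonded to C2. C6 carries only hydrogen and links C9 to C4. The second molecule is `O=C(C(F)(F)F)[CH:3]=[CH2:1]`. C1 is a terminal methylene end. C3 is bonded to C1 and bears the carbonyl carbon, which in turn holds a trifluoromethyl group.

Now the product, `CO[C:9]1=[CH:6][C@H:4]2O[C@@H:2]1[C@@H:3](C(=O)C(F)(F)F)[CH2:1]2`. I compare it atom by atom. C4-C1 is a new bond. C2-C3 is a new bond. Two bonds form and none breaks. C1-C3 drops to a single bond. C4-C6 and C9-C2 are drawn as ring single bonds in the product. C6-C9 rises to a double bond, and it still holds the methoxy group. The ring oxygen now bridges C2 and C4. The ketone group ends up on C3, the carbon joined to C2, which is the neighbour of the methoxy-bearing C9.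

At the saddle point the reacting atoms C1, C3, C2, C9, C6 and C4 form a ring of six atoms. The calculation has it as endo, with the enone s-cis.

I need an energy convention: unless something else is named, an energy here is an electronic energy at B3LYP-D3(BJ)/def2-SVP in the gas phase, and a barrier is counted from the separated molecules. The geometries, saddle point and minima alike, come from that same level, and the other levels are single points on them.

How high is the barrier there? The calculation gives a 1.9 kcal/mol barrier in electronic energy above the separated molecules at B3LYP-D3(BJ)/def2-SVP in the gas phase. For the whole step I note a reaction energy of -18.2 kcal/mol in electronic energy between the separate, relaxed molecules of the two sides at B3LYP-D3(BJ)/def2-SVP in the gas phase.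

What does the number become at another level with the same basis set? I find a 5.7 kcal/mol barrier in electronic energy above the separated molecules at ωB97X-D/def2-SVP//B3LYP-D3(BJ)/def2-SVP in the gas phase. As for the shift, set against B3LYP-D3(BJ)/def2-SVP, ωB97X-D/def2-SVP//B3LYP-D3(BJ)/def2-SVP raises the barrier, counted from the separated molecules, by 3.8 kcal/mol, both in electronic energy in the gas phase. The step as a whole has a reaction energy of -23.8 kcal/mol in electronic energy between the separate, relaxed molecules of the two sides at ωB97X-D/def2-SVP//B3LYP-D3(BJ)/def2-SVP in the gas phase.

And the third level? The single points yield an 8.2 kcal/mol barrier in electronic energy above the separated molecules at M06-2X/def2-TZVP//B3LYP-D3(BJ)/def2-SVP in the gas phase. The step itself comes with a reaction energy of -18.3 kcal/mol in electronic energy between the separate, relaxed molecules of the two sides at M06-2X/def2-TZVP//B3LYP-D3(BJ)/def2-SVP in the gas phase. For the shift, set against B3LYP-D3(BJ)/def2-SVP, M06-2X/def2-TZVP//B3LYP-D3(BJ)/def2-SVP raises the barrier, counted from the separated molecules, by 6.3 kcal/mol, both in electronic energy in the gas phase.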